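Beside the reacting atoms of `CO[C@H]1[C@H](C=O)[C@@H:5]2[CH:2]=[N:7][C@H:6]1[N:9]=[N:4]2>>CO[C@H]1[C@H](C=O)[CH:5]=[CH:2][N:7]=[CH:6]1.[N:4]#[N:9]`, the drawing shows two groups: C5 is joined to the ring carbon that bears the formyl group, and C6 is joined to the ring carbon that bears the methoxy group. C5 and C6 are linked in three ways: through the azo unit N4-N9, through the imine unit C2-N7, and through the two-carbon unit that carries those groups. From the drawing, C5-N4 and N9-C6 break, and N4 and N9 depart as dinitrogen. C5-C2 rises to a double bond, C6-N7 rises to a double bond, and N7-C2 drops to a single bond.

The step drawn here, read from left to right, is a retro-Diels-Alder loss of dinitrogen from the bridged adduct of an azine and an alkene or allene.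

One would expect a driving force from three sources: the nitrogen-nitrogen bond should gain a third bond, two cage bonds should give way to two conjugated pi bonds, and the cage framework should relax. The forecaster thought that this product ring would give less of a gain than a benzene ring would. It reasoned that the formyl and methoxy groups would stay spectators and would shift the energies only marginally. The forecaster judged that a cage losing dinitrogen toward a ring of this kind should still demand an activation. The forecaster concluded that the step should run strongly downhill.

For the numbers that follow, unless the sentence names something else, read every energy as electronic energy at ωB97M-V/def2-TZVP on geometries from B3LYP-D3(BJ)/def2-SVP in the gas phase and every barrier as measured from the reactant at its lowest located minimum. The calculation gives a barrier that comes to 11.1 kcal/mol in electronic energy above the reactant at its lowest located minimum at ωB97M-V/def2-TZVP//B3LYP-D3(BJ)/def2-SVP in the gas phase. On the height of this climb, the blind forecast of 30.0 kcal/mol for the barrier in electronic energy above the reactant at its lowest located minimum at ωB97M-V/def2-TZVP//B3LYP-D3(BJ)/def2-SVP in the gas phase turned out 18.9 kcal/mol too high.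

The count may also start from another point, which yields a barrier that comes to 9.6 kcal/mol in electronic energy above the minimum at the reactant end of the path at ωB97M-V/def2-TZVP//B3LYP-D3(BJ)/def2-SVP in the gas phase.

Turning to the level of theory, one set of structures, the saddle point and the minima on both sides as optimised at B3LYP-D3(BJ)/def2-SVP, gives a barrier in electronic energy above the reactant at its lowest located minimum in the gas phase of 7.5 kcal/mol at B3LYP-D3(BJ)/def2-SVP, 7.2 kcal/mol at B3LYP/6-31G(d), 9.6 kcal/mol at M06-2X/def2-TZVP, 11.2 kcal/mol at ωB97X-D/def2-TZVP and 11.1 kcal/mol at ωB97M-V/def2-TZVP. Taken one level at a time, with B3LYP-D3(BJ)/def2-SVP as the reference, B3LYP/6-31G(d)//B3LYP-D3(BJ)/def2-SVP moves the barrier, counted from the reactant at its lowest located minimum, by no more than 0.3 kcal/mol, in electronic energy in the gas phase: the two values count as about the same. In the second comparison, with B3LYP-D3(BJ)/def2-SVP as the reference, M06-2X/def2-TZVP//B3LYP-D3(BJ)/def2-SVP gives a barrier, counted from the reactant at its lowest located minimum, that is 2.1 kcal/mol higher, in electronic energy in the gas phase. The third comparison has it that with B3LYP-D3(BJ)/def2-SVP as the reference, ωB97X-D/def2-TZVP//B3LYP-D3(BJ)/def2-SVP gives a barrier, counted from the reactant at its lowest located minimum, that is 3.7 kcal/mol higher, in electronic energy in the gas phase.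

The continuum media come next. For the first of them, at B3LYP-D3(BJ)/def2-SVP, in electronic energy, a conductor-like polarizable continuum model of toluene in place of the gas phase moves the barrier, counted from the reactant at its lowest located minimum, by 1.0 kcal/mol: the two values count as about the same. For a second solvent, at B3LYP-D3(BJ)/def2-SVP, in electronic energy, a conductor-like polarizable continuum model of acetonitrile in place of the gas phase raises the barrier, counted from the reactant at its lowest located minimum, by 1.6 kcal/mol. With a different continuum treatment of that solvent, at B3LYP-D3(BJ)/def2-SVP, in electronic energy, the SMD (solvation model based on density) continuum model of acetonitrile in place of the gas phase raises the barrier, counted from the reactant at its lowest located minimum, by 2.0 kcal/mol.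

What remains is where the step leads. The path closes with a -35.2 kcal/mol reaction energy in electronic energy between the minima at the two ends of the path at ωB97M-V/def2-TZVP//B3LYP-D3(BJ)/def2-SVP in the gas phase. The optimising level shows a -33.1 kcal/mol reaction energy in electronic energy between the minima at the two ends of the path at B3LYP-D3(BJ)/def2-SVP in the gas phase. Separating the products leaves a -32.5 kcal/mol reaction energy in electronic energy between the separate, relaxed molecules of the two sides at ωB97M-V/def2-TZVP//B3LYP-D3(BJ)/def2-SVP in the gas phase. The blind forecast of -50.0 kcal/mol for the reaction energy in electronic energy between the separate, relaxed molecules of the two sides at ωB97M-V/def2-TZVP//B3LYP-D3(BJ)/def2-SVP in the gas phase turned out 17.5 kcal/mol too low.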